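Bonds to make in `O=c1o[cH:2][c:3](-c2ccccc2)[cH:7][cH:8]1.FC(F)[C:9]#[CH:6]>>O=C1O[C@@H:2]2[C:3](c3ccccc3)=[CH:7][C@H:8]1[CH:6]=[C:9]2C(F)F`: C8-C6 and C2-C9, two new carbon-carbon single bonds. Bonds to break outright: none, every other change on my list is a change of bond order. As drawn, from left to right, this step is a Diels-Alder reaction of a 2-pyrone with an alkyne.

Reading the partners off, atom by atom. The pyrone is a six-membered ring: the carbonyl carbon, the ring oxygen, then C2, C3, C7 and C8, with C8 bonded back to the carbonyl carbon. C2 and C8 are the two reacting ends of the four-carbon stretch. C2 carries one hydrogen and is bonded to the ring oxygen. C8 carries one hydrogen and is bonded to the carbonyl carbon. C3 carries the phenyl group, right beside the reacting end C2, and C7 carries one hydrogen.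

The alkyne is terminal: C6 carries a hydrogen and C9 carries the difluoromethyl group, with both fluorines on the carbon attached to C9.

Note the pairing as drawn: C2 meets C9, and C8 meets C6. So the pyrone end beside the ring oxygen gets the alkyne carbon with the difluoromethyl group, and the end beside the carbonyl carbon gets the alkyne carbon with the hydrogen.

Now the order changes. In the pyrone, C3-C2 drops to a single bond, C8-C7 drops to a single bond, and C7-C3 rises to a double bond. In the alkyne, C6-C9 drops from a triple to a double bond.

What comes out is a bicyclic cage with C2 and C8 as bridgeheads, joined by three bridges of two atoms each: the ring oxygen with the carbonyl carbon, C3 with C7, and C9 with C6. The ester link stays as it was. C2 now has four neighbours: the ring oxygen, its hydrogen, C3 with the phenyl group, and C9 with the difluoromethyl group. C8 has the carbonyl carbon, its hydrogen, C7 and C6. Both bridgeheads are drawn as stereocentres.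

A bond's progress is the share made of its change in Wiberg bond order from end to end of the path; the energies, electronic, in the gas phase, at B3LYP-D3(BJ)/def2-SVP, count from the complex of the two partners. 23.3 kcal/mol up to the saddle point, -35.4 kcal/mol from end to end of the path. The saddle point in numbers: C8-C6 2.29 Å (bond order 0.30) and C2-C9 2.20 Å (bond order 0.33). There the two forming bonds have come 32% of their way on the mean; in its class, 234 steps computed alike, the median is 33% and eight of ten lie between 31% and 35%: this step lies at the lower edge of that span, within a point of its end. Halved at the median of their reaction energies, -32.0 kcal/mol, these steps show a median of 32% at the saddle points of the more downhill half and of 34% in the other half: in this class the bonds have come less far at the saddle points of the more downhill steps; this step is of the more downhill half. Beside two other classes computed alike, from the most downhill on, each with its median reaction energy and the median of how far the bonds have come at its saddle points: 103 steps of the kind a 1,5-electrocyclisation of an N-vinyl nitrile imine: -39.9 kcal/mol, 26%; this step's own class, 234 steps: -32.0 kcal/mol, 33%; 125 steps of the kind an uncatalysed transfer of two hydrogens from an alcohol to a carbonyl group: +6.0 kcal/mol, 51%. On a next step of this step's class allow for 2 points to either side of the class's median: eight of ten or more of its steps lie within that; less far the more downhill that next step is. At the more reliable ωB97M-V/def2-TZVP the median reaction energy for the 1,5-electrocyclisation of an N-vinyl nitrile imine would be about -51 kcal/mol in place of -39.9 kcal/mol.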